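The question: in which orientation does the azide `COCN=[N+]=[N-]` add across the double bond of the nitroalkene `CC(C)=C[N+](=O)[O-]`, and what do the two transition states show?

The labels come from one of the two orientations, `COC[N:4]=[N+:3]=[N-:7].C[C:6](C)=[CH:5][N+](=O)[O-]>>COC[N:4]1[N:3]=[N:7][C@H:5]([N+](=O)[O-])[C:6]1(C)C`. N4 carries the methoxymethyl group, N3 is the central nitrogen with the formal positive charge, and N7 is the terminal nitrogen with the formal negative charge and no substituent. In the alkene, C5 carries the nitro group and one hydrogen, while C6 carries two methyl groups. Two bonds form on each path, and C5-C6 and N3-N4 drop to single bonds on both. Each drawn product holds a five-membered ring with N3 and N7 doubly bonded.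

The fork lies in which nitrogen meets which carbon. On the path named nitro-bearing carbon at terminal nitrogen, N7-C5 forms and N4-C6 forms, which gives `COC[N:4]1[N:3]=[N:7][C@H:5]([N+](=O)[O-])[C:6]1(C)C`; here N4 is bonded to the carbon with the two methyl groups. On the path named nitro-bearing carbon at substituted nitrogen, N7-C6 forms and N4-C5 forms, which gives `COC[N:4]1[N:3]=[N:7][C:6](C)(C)[C@H:5]1[N+](=O)[O-]`; here N4 is bonded to the carbon with the nitro group.

The forecaster mistook N7 for the nucleophilic end of the azide and N4 for the less nucleophilic one, though in an azide the nucleophilic end is the substituted nitrogen, here N4. It reasoned that the nitro group would make C6 the electrophilic site and that C5 would carry the partial negative charge. The forecaster argued that the two methyl groups on C6 would call for the bare N7 in place of the substituted N4. On that mistaken view of the azide, the forecaster reasoned that the rival pairing would go against both of these demands. The forecaster expected that the path with the nitro-bearing carbon at substituted nitrogen would have the lower barrier and that a clear gap would separate it from the other.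

The setting, unless another is named: electronic energy, ωB97M-V/def2-TZVP//B3LYP-D3(BJ)/def2-SVP, the gas phase, with a barrier measured from the separated molecules. On the ordering of the two barriers, the blind forecast that the nitro-bearing carbon at substituted nitrogen path would have the lower barrier does not hold: the barrier in electronic energy above the separated molecules at ωB97M-V/def2-TZVP//B3LYP-D3(BJ)/def2-SVP in the gas phase on the nitro-bearing carbon at substituted nitrogen path, 21.6 kcal/mol, is higher than that on the nitro-bearing carbon at terminal nitrogen path, 18.6 kcal/mol. The blind forecast of 4.0 kcal/mol for the gap by which the nitro-bearing carbon at substituted nitrogen path would lie below the other, both barriers taken in electronic energy above the separated molecules at ωB97M-V/def2-TZVP//B3LYP-D3(BJ)/def2-SVP in the gas phase, came out 7.0 kcal/mol too large.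

Bond orders are Wiberg bond orders in the IAO basis and charges are IAO charges, at B3LYP-D3(BJ)/def2-SVP. The geometry of each saddle point comes next. N4-C6 at the transition state of the nitro-bearing carbon at terminal nitrogen path, 2.07 Å, is shorter than N7-C5, 2.16 Å. On the rival path, N4-C5 at the transition state of the nitro-bearing carbon at substituted nitrogen path, 2.09 Å, and N7-C6, 2.07 Å, are about the same. The transition state is early in both paths.

Setting the two barriers side by side, the barrier in electronic energy above the separated molecules at ωB97M-V/def2-TZVP//B3LYP-D3(BJ)/def2-SVP in the gas phase of the nitro-bearing carbon at substituted nitrogen path lies 3.0 kcal/mol above that of the nitro-bearing carbon at terminal nitrogen path. The nitro-bearing carbon at terminal nitrogen path is favoured over the nitro-bearing carbon at substituted nitrogen path, of the paths computed.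

The terminal atom of the azide unit can be compared directly across the two saddle points: the charge on N7 at the transition state of the nitro-bearing carbon at substituted nitrogen path, -0.17 e, is more negative than that at the transition state of the nitro-bearing carbon at terminal nitrogen path, -0.14 e.

Now the two products. The reaction energy in electronic energy between the separate, relaxed molecules of the two sides at ωB97M-V/def2-TZVP//B3LYP-D3(BJ)/def2-SVP in the gas phase on the nitro-bearing carbon at terminal nitrogen path, -31.0 kcal/mol, is higher than that on the nitro-bearing carbon at substituted nitrogen path, -35.1 kcal/mol.

Seen with the method behind the geometries, the barrier in electronic energy above the separated molecules at B3LYP-D3(BJ)/def2-SVP in the gas phase on the nitro-bearing carbon at substituted nitrogen path, 15.1 kcal/mol, is higher than that on the nitro-bearing carbon at terminal nitrogen path, 12.3 kcal/mol.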